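`C=[C:3](C)[O:2][N:1]=[CH2:6]`

A methyl group and a terminal methylene sit on C3, O2 links C3 to N1, and N1 carries a second methylene end, C6, by a double bond: `C=[C:3](C)[O:2][N:1]=[CH2:6]>>C=[C:3](C)[N+:1]([O-:2])=[CH2:6]`. The class of this step gathers steps that start from one molecule, drawn from two public data sets and recomputed at one level, in each of which, as here, a carbon-nitrogen bond forms and a carbon-oxygen bond breaks. The class takes in which changing bonds share an atom and leaves out all else in a structure; in size the members go up to 10 non-hydrogen atoms.

The starting molecule is an oxime ether of formaldehyde whose oxygen carries an isopropenyl group. It is an uncharged open chain with no ring. N1 has two neighbours, C6 and O2, and a lone pair. O2 has two neighbours as well, N1 and C3. C3 is an alkene carbon with no hydrogen on it, and C6 has two hydrogens and N1 as its one heavy neighbour. The step turns this molecule into an isomer of itself. The two drawn bond changes share C3: C3-O2 breaks, and C3-N1 forms as a new bond. O2 and N1 are bonded to each other in the starting molecule, and of these two atoms C3 is bonded to O2 alone. The product is a nitrone, and what is new in it is the link between the isopropenyl carbon C3 and N1. N1 now bears three neighbours, C3, O2 and C6, and a formal positive charge. O2 now stands at the end of the molecule, bonded to N1 alone, with a formal negative charge.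

Measured from the minimum at the reactant end of the path, the two barriers share one level, B3LYP-D3(BJ)/def2-SVP, which also gave geometries and harmonic frequencies; the gas counts as ideal, 1 atm, 298.15 K; in this class one molecule passes through the saddle point. A free energy of activation holds more than the electronic barrier: the changes in zero-point energy and thermal enthalpy, and the entropy change times minus the temperature. In free energy the barrier of this step reads 58.5 kcal/mol, in electronic energy 60.1 kcal/mol: they differ by the correction, -1.6 kcal/mol. 111 of this class's steps give a median correction of -1.6 kcal/mol; their middle four fifths span -2.4 kcal/mol to -0.5 kcal/mol; the step told here lies inside that range. The rule to carry over: electronic barrier less 1.6 kcal/mol gives the barrier in free energy, within 1.1 kcal/mol for at least four in five counted steps. Checked on this step itself: 58.5 kcal/mol from the rule, 58.5 kcal/mol from the calculation, a distance of 0.0 kcal/mol, inside the margin.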